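Let us start with the bookkeeping of bonds. In `C1N[C@H]1[C@@H]1[O:8][CH2:7]1` the carbon C7 carries two hydrogens, H7a and H7b. C7-H7a breaks and C7-H7b breaks, while H7a-H7b forms as a new bond. What leaves, then? Dihydrogen, `[H][H]`, with both of its atoms taken from one and the same carbon. What stays is `C1N[C@H]1[C@@H]1[O+:8]=[C-:7]1`, in which C7 is drawn with a negative formal charge and its neighbour O8 with a positive one. Between these two atoms the drawing changes as well: C7-O8 rises to a double bond. The whole step reads `C1N[C@H]1[C@@H]1[O:8][CH2:7]1>>C1N[C@H]1[C@@H]1[O+:8]=[C-:7]1.[H][H]`.

Look at the rest of the molecule for a moment. The reactant holds two three-membered rings, one with the oxygen and one with the nitrogen, joined through a carbon-carbon bond. Does the nitrogen ring take part? Its atoms carry no labels, and its bonds are drawn alike on both sides of the arrow.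

Now to the saddle point. Which atoms close a ring there? C7, H7a and H7b form a three-membered ring of reacting atoms, and the bond to O8 lies outside that ring.

You now have the step before you, and the questions come by themselves. How high is the barrier for pushing two hydrogens off one carbon? How much energy does the product pair cost against the reactant? And how far does each answer depend on the level named beside it? A convention comes before any value: energies are given in electronic energy at B3LYP-D3(BJ)/def2-SVP in the gas phase, unless something else is named, and a barrier is counted from the minimum at the reactant end of the path.

At the level that found the geometries, the calculation gives a barrier of 93.0 kcal/mol in electronic energy above the minimum at the reactant end of the path at B3LYP-D3(BJ)/def2-SVP in the gas phase. For the two ends of the path it finds a reaction energy of 74.4 kcal/mol in electronic energy between the minima at the two ends of the path at B3LYP-D3(BJ)/def2-SVP in the gas phase.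

What happens if you leave the dispersion term out and keep everything else? You then have a barrier of 93.4 kcal/mol in electronic energy above the minimum at the reactant end of the path at B3LYP/def2-SVP//B3LYP-D3(BJ)/def2-SVP in the gas phase. Put as a shift, at B3LYP-D3(BJ)/def2-SVP, in electronic energy, the D3(BJ) dispersion term moves the barrier, counted from the minimum at the reactant end of the path, by 0.4 kcal/mol, which counts as about the same. The computed companion value is a reaction energy of 74.0 kcal/mol in electronic energy between the minima at the two ends of the path at B3LYP/def2-SVP//B3LYP-D3(BJ)/def2-SVP in the gas phase.

Next in line is a level with another name in both of its parts. The single points on the stored structures yield a barrier of 98.3 kcal/mol in electronic energy above the minimum at the reactant end of the path at M06-2X/def2-TZVP//B3LYP-D3(BJ)/def2-SVP in the gas phase. Against the starting level, in electronic energy in the gas phase, the change from B3LYP-D3(BJ)/def2-SVP to M06-2X/def2-TZVP//B3LYP-D3(BJ)/def2-SVP raises the barrier, counted from the minimum at the reactant end of the path, by 5.3 kcal/mol. Beside it stands a reaction energy of 73.9 kcal/mol in electronic energy between the minima at the two ends of the path at M06-2X/def2-TZVP//B3LYP-D3(BJ)/def2-SVP in the gas phase.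

One level remains. Its result for the two ends of the path is a reaction energy of 71.8 kcal/mol in electronic energy between the minima at the two ends of the path at ωB97M-V/def2-TZVP//B3LYP-D3(BJ)/def2-SVP in the gas phase. And the climb? Here the molecule faces a barrier of 95.4 kcal/mol in electronic energy above the minimum at the reactant end of the path at ωB97M-V/def2-TZVP//B3LYP-D3(BJ)/def2-SVP in the gas phase. Which way does that lie from where you began, and by how much? The comparison shows that in electronic energy in the gas phase, the change from B3LYP-D3(BJ)/def2-SVP to ωB97M-V/def2-TZVP//B3LYP-D3(BJ)/def2-SVP raises the barrier, counted from the minimum at the reactant end of the path, by 2.4 kcal/mol.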